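We begin with what stays the same on both sides of the step: every bond, every ring, every stereocentre, the whole drawing. On the board we put `c1cc(COC(=O)N2CS[CH2:3][C@H:5]2[C:4]([N:7]2[CH2:6]SC[C@H:2]2C(OC)OC)=[O:1])ccc1`, molecule A, and beside it `[C@@H:10]12[N:12]([C:14](=[O:9])[c:8]3nns[cH:13]3)[CH2:11][C@H](CC2)N(C1)c1nc2c(cc1)n(CC(C)(C)C)c(=O)n2C`, molecule B. The step, each time, is a turn about the carbon-nitrogen bond in a tertiary amide. In both drawings a carbonyl carbon sits on a ring nitrogen that carries no hydrogen, and the carbonyl carbon's remaining bond goes to a ring carbon. OrbMol v2 (a neural network potential) supplied the energies and structures. Now we mark what differs at the moving part. In molecule A, N7 belongs to a thiazolidine ring: C2 is a methine bearing a dimethoxymethyl group, and C6 is a methylene bonded to the ring sulfur. C4 carries C5, a saturated carbon of a second thiazolidine, whose nitrogen holds a benzyloxycarbonyl group. In molecule B, N12 belongs to a bridged bicyclic diamine: C10 is a bridgehead methine, C11 is a methylene, and the other nitrogen of the cage holds a fused heteroaromatic system with a neopentyl group. C14 carries C8, an aromatic carbon of a thiadiazole ring.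

We take molecule A first. Gas-phase electronic energy is meant, measured from the first minimum. At the top of the board we write a 13.5 kcal/mol barrier for molecule A. A single starting conformer stands behind each barrier. End minus start of molecule A is 0.9 kcal/mol, too little to call one the lower. Where do the groups on N7 go? C6 and C2 of molecule A trade places: C6 is on the side of O1 at the outset, C2 at the finish. The torsion angle O1-C4-N7-C6 of molecule A reads 59° at the top, against about -10° at the outset and about 165° at the finish, and at the outset the dihedral angle O1-C4-N7-C2 of molecule A is about -160°, at the top -65°, at the finish about 10°. At the top C6 and C2 of molecule A straddle the carbonyl plane and lean toward O1. What happens to the axis itself? C4-N7 of molecule A reads 1.44 Å at the top, against 1.37 Å at the outset and 1.36 Å at the finish. The total of the bond angles around N7 of molecule A reads about 335° at the top, against 353° at the outset and 357° at the finish. We follow the carbonyl carbon's other bonds as well. C4-O1 of molecule A reads 1.20 Å at the top, against 1.21 Å at the outset and 1.22 Å at the finish, and at the outset C4-C5 of molecule A is 1.55 Å, at the top 1.54 Å, at the finish 1.53 Å. C4-C5 of molecule A turns as well on the way: the torsion angle N7-C4-C5-C3 of molecule A is about 165° at the outset, 115° at the top and about 75° at the finish.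

We move across the board to the cage, and there we write a climb of 19.2 kcal/mol to the saddle point for molecule B. The end minus the start of molecule B comes to 0.3 kcal/mol, and the two count as level. At the outset C10 of molecule B stands on the side of O9, and at the finish C11 does. At the outset the torsion angle O9-C14-N12-C11 of molecule B is about 165°, at the top 68°, at the finish about 5°, and the torsion O9-C14-N12-C10 of molecule B goes from about 0° at the outset to -63° at the top and to about -170° at the finish. At the top both groups on N12 of molecule B lean toward O9, one on each face of the carbonyl plane. C14-N12 of molecule B reads 1.42 Å at the top, against 1.35 Å at the outset and 1.35 Å at the finish. The total of the bond angles around N12 of molecule B is 358° at the outset, about 340° at the top and 360° at the finish. C14-O9 of molecule B reads 1.21 Å at the top, against 1.22 Å at the outset and 1.22 Å at the finish, and C14-C8 of molecule B goes from 1.50 Å at the outset to 1.49 Å at the top and to 1.50 Å at the finish. C14-C8 of molecule B turns as well on the way: at the outset the tilt about C14-C8, counted from flat, of molecule B is about 20°, at the top about 0°, at the finish about 20°.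

We set the numbers for the thiazolidine and the cage side by side. From molecule A to molecule B the barrier goes up by 5.7 kcal/mol. We keep the drawings in view: a thiazolidine against a cage, a saturated neighbour against an aromatic one. These are different molecules, so a gap in barrier need not come from the axis alone. The board also carries its limits. Each molecule has one computed transition state here, and others may exist. We add a last note on where these numbers come from. The potential imitates ωB97M-V/def2-TZVPD.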